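`Clc1ccccc1[C:3]#[N+:6][O-:2].C[C:7]#[C:8]Br`

The ring of reacting atoms at the saddle point has five members, C3, N6, O2, C7 and C8, and the step that passes through it is `Clc1ccccc1[C:3]#[N+:6][O-:2].C[C:7]#[C:8]Br>>C[c:7]1[o:2][n:6][c:3](-c2ccccc2Cl)[c:8]1Br`. The step drawn here, read from left to right, is a 1,3-dipolar cycloaddition of a nitrile oxide to an alkyne.

In `[O-:2][N+:6]#[C:3]c1ccccc1Cl` the carbon C3 carries a benzene ring with a chlorine beside the point of attachment, and C3 is bonded to N6, which is bonded to the oxygen O2. In `C[C:7]#[C:8]Br` C7 bears the methyl group and C8 the bromine. Two bonds must form, C3-C8 and O2-C7. C3-N6 and C8-C7 are drawn as triple bonds on the left and stand as ring bonds in `C[c:7]1[o:2][n:6][c:3](-c2ccccc2Cl)[c:8]1Br`, where the methyl group is on the carbon attached to the oxygen and the bromine is on the carbon attached to C3.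

The saddle point and the minima on both sides were optimised at B3LYP-D3(BJ)/def2-SVP, and every other level here is a single point on those structures. What barrier does each level give for this step? How far do the numbers differ from level to level, and how far do the reaction energies differ?

Energies are given in electronic energy at B3LYP-D3(BJ)/def2-SVP in the gas phase and a barrier is counted from the separated molecules, unless something else is named. For this saddle point the calculation arrives at an 11.2 kcal/mol barrier in electronic energy above the separated molecules at B3LYP-D3(BJ)/def2-SVP in the gas phase. The first single point on the same structures comes to an 18.3 kcal/mol barrier in electronic energy above the separated molecules at B3LYP/6-31G(d)//B3LYP-D3(BJ)/def2-SVP in the gas phase. The same functional with the second basis set has a 19.9 kcal/mol barrier in electronic energy above the separated molecules at B3LYP/def2-SVP//B3LYP-D3(BJ)/def2-SVP in the gas phase. With the dispersion term included, the first basis set has a 9.6 kcal/mol barrier in electronic energy above the separated molecules at B3LYP-D3(BJ)/6-31G(d)//B3LYP-D3(BJ)/def2-SVP in the gas phase. Another level, with another functional and another basis set, has a 14.2 kcal/mol barrier in electronic energy above the separated molecules at PBE0-D3(BJ)/def2-TZVP//B3LYP-D3(BJ)/def2-SVP in the gas phase. The remaining level stands at an 18.6 kcal/mol barrier in electronic energy above the separated molecules at ωB97X-D/def2-TZVP//B3LYP-D3(BJ)/def2-SVP in the gas phase.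

Now the reaction energies, in the same order of levels. The geometry's own level has a reaction energy that comes to -81.8 kcal/mol in electronic energy between the separate, relaxed molecules of the two sides at B3LYP-D3(BJ)/def2-SVP in the gas phase. The first single point has a reaction energy that comes to -77.3 kcal/mol in electronic energy between the separate, relaxed molecules of the two sides at B3LYP/6-31G(d)//B3LYP-D3(BJ)/def2-SVP in the gas phase. Next in the series is a reaction energy that comes to -73.0 kcal/mol in electronic energy between the separate, relaxed molecules of the two sides at B3LYP/def2-SVP//B3LYP-D3(BJ)/def2-SVP in the gas phase. The calculation then has a reaction energy that comes to -86.1 kcal/mol in electronic energy between the separate, relaxed molecules of the two sides at B3LYP-D3(BJ)/6-31G(d)//B3LYP-D3(BJ)/def2-SVP in the gas phase. After it stands a reaction energy that comes to -85.2 kcal/mol in electronic energy between the separate, relaxed molecules of the two sides at PBE0-D3(BJ)/def2-TZVP//B3LYP-D3(BJ)/def2-SVP in the gas phase. The series closes with a reaction energy that comes to -82.3 kcal/mol in electronic energy between the separate, relaxed molecules of the two sides at ωB97X-D/def2-TZVP//B3LYP-D3(BJ)/def2-SVP in the gas phase.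

What remains is the size and direction of each shift, measured from the geometry's own level. In electronic energy in the gas phase, the change from B3LYP-D3(BJ)/def2-SVP to B3LYP/6-31G(d)//B3LYP-D3(BJ)/def2-SVP raises the barrier, counted from the separated molecules, by 7.1 kcal/mol. For the dispersion term itself, at B3LYP-D3(BJ)/def2-SVP, in electronic energy, the D3(BJ) dispersion term lowers the barrier, counted from the separated molecules, by 8.7 kcal/mol. With that term kept, in electronic energy in the gas phase, the change from B3LYP-D3(BJ)/def2-SVP to B3LYP-D3(BJ)/6-31G(d)//B3LYP-D3(BJ)/def2-SVP lowers the barrier, counted from the separated molecules, by 1.6 kcal/mol. Two levels close the series. In electronic energy in the gas phase, the change from B3LYP-D3(BJ)/def2-SVP to PBE0-D3(BJ)/def2-TZVP//B3LYP-D3(BJ)/def2-SVP raises the barrier, counted from the separated molecules, by 3.0 kcal/mol. In electronic energy in the gas phase, the change from B3LYP-D3(BJ)/def2-SVP to ωB97X-D/def2-TZVP//B3LYP-D3(BJ)/def2-SVP raises the barrier, counted from the separated molecules, by 7.4 kcal/mol.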